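`C/[N:6]=[N+:7](\C)[N-:8]C(=O)C(F)(F)F.O=[N+]([O-])[CH:3]=[CH2:2]`

The ring of atoms in which the bonds change has five members at the saddle point of this reaction: N6, N7, N8, C3 and C2. The reaction as drawn is `C/[N:6]=[N+:7](\C)[N-:8]C(=O)C(F)(F)F.O=[N+]([O-])[CH:3]=[CH2:2]>>C[N:6]1[N:7](C)[N:8](C(=O)C(F)(F)F)[C@H:3]([N+](=O)[O-])[CH2:2]1`.

As drawn, from left to right, this step is a 1,3-dipolar cycloaddition of an azimine to an alkene.

Which atoms does the azimine bring to that ring? It brings a chain of three nitrogens. N6 carries a methyl group and a double bond to N7. N7 carries another methyl group and a positive formal charge. N8, joined to N7, carries a negative formal charge and the trifluoroacetyl group.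

Which atoms does the alkene bring? It brings two carbons joined by a double bond. C3 carries the nitro group and one hydrogen, and C2 is the methylene end, with two hydrogens.

Which bonds change? Two bonds form: N6-C2 joins the methyl-bearing end of the nitrogen chain to the methylene end of the alkene, and N8-C3 joins the acylated end to the nitro-bearing carbon. The N6-N7 double bond drops to a single bond, and the C2-C3 double bond drops to a single bond. The saddle point is exo, with the nitro group as the reference group.

What is new in the product? It is a saturated five-membered ring of three nitrogens and two carbons. N6, N7 and N8 each have three single bonds, with no formal charge left on N7 or N8, and C3 is a stereocentre as drawn.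

B3LYP-D3(BJ)/def2-SVP, gas phase, for energies, geometries and harmonic frequencies alike; in this class two molecules meet at the saddle point, and both barriers count from the separated molecules.

At absolute zero the vibrations still hold energy, the zero-point energy; its change up to the saddle point corrects the electronic barrier.

In electronic energy the barrier is 6.3 kcal/mol, with zero-point energy 7.5 kcal/mol: this step's correction comes to +1.2 kcal/mol.

The class is counted over 198 steps: their median correction is +1.6 kcal/mol, and four in five of them fall between +1.2 kcal/mol and +2.0 kcal/mol; the step told here lies at the lower end of that range.

To estimate a further step of this class, add 1.6 kcal/mol to its electronic barrier and expect to be within 0.4 kcal/mol, as for at least four in five counted steps.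

Here: 6.3 kcal/mol plus 1.6 kcal/mol makes 7.9 kcal/mol, against 7.5 kcal/mol computed: 0.4 kcal/mol apart, inside the margin. This step's electronic barrier is better taken from ωB97M-V/def2-TZVP, which on the same geometries gives 13.6 kcal/mol.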